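In `[CH:7]#[N+:3][CH2-:5].COc1cccc([C:4]#[C:8]C)c1>>COc1cccc([C:4]2=[C:8](C)[CH2:5][N:3]=[CH:7]2)c1`, the alkyne carbon C4 carries a phenyl ring with a methoxy group meta to the point of attachment, and the alkyne carbon C8 carries a methyl group. In the other partner, C7 is a terminal carbon with one hydrogen, triply bonded to N3, and C5 is a methylene end, singly bonded to N3. N3 bears a formal positive charge and C5 a formal negative charge, so this molecule is neutral overall. The step drawn here, read from left to right, is a 1,3-dipolar cycloaddition of a nitrile ylide to an alkyne. The left side thus holds two molecules, the three-atom nitrile ylide and the disubstituted alkyne. The right side holds one molecule, with a five-membered ring of C4, C8, C5, N3 and C7. Two bonds are new there: C7-C4 forms between the terminal carbon of the ylide and the aryl-bearing alkyne carbon, and C5-C8 forms between the methylene end and the methyl-bearing alkyne carbon. C4-C8, a triple bond in the alkyne, is a double bond in the ring. The carbon-nitrogen triple bond of the ylide is a carbon-nitrogen double bond in the ring, and the formal charges on N3 and C5 are gone. Reaction energies are differences between the separate, relaxed molecules of the two sides; all energies are electronic energies in the gas phase; the two levels differ in how the energy is computed, not in the structures: the geometries are those of B3LYP-D3(BJ)/def2-SVP. For this step the calculation gives a reaction energy of -89.3 kcal/mol at B3LYP-D3(BJ)/def2-SVP and of -84.3 kcal/mol at B3LYP-D3(BJ)/def2-TZVP, a shift of +5.0 kcal/mol. Among the 296 steps counted for this class, the same change of level shifts the reaction energy by +5.6 kcal/mol in the median, by +5.1 kcal/mol to +6.4 kcal/mol in eight of ten; this step is among those counted and lies under that span. As to a further step of the class, add 5.6 kcal/mol to the value at B3LYP-D3(BJ)/def2-SVP, and the result estimates that step's reaction energy at B3LYP-D3(BJ)/def2-TZVP, give or take 0.8 kcal/mol, that span's farthest reach from its median; what the margin covers is the shift's spread among the counted steps, not the error of either level. Worked on this step, -89.3 kcal/mol plus 5.6 kcal/mol makes -83.7 kcal/mol; the value computed at B3LYP-D3(BJ)/def2-TZVP is -84.3 kcal/mol, 0.6 kcal/mol away, inside the margin; since the margin is the span's longer side, a step beyond the end nearer the median can still lie inside it. On the same geometries the more reliable ωB97M-V/def2-TZVP gives this step a reaction energy of -93.4 kcal/mol.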